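`CC(=O)[N-:5][N+:3](C)=[CH2:9].CNC(=O)[CH:2]=[CH2:1]`

What has to be made and what has to be broken among C9, N3, N5, C1 and C2 in `CC(=O)[N-:5][N+:3](C)=[CH2:9].CNC(=O)[CH:2]=[CH2:1]>>CNC(=O)[C@@H:2]1[N:5](C(C)=O)[N:3](C)[CH2:9][CH2:1]1`? As drawn, from left to right, this step is a 1,3-dipolar cycloaddition of an azomethine imine to an alkene. Take the left-hand molecule, `[CH2:9]=[N+:3](C)[N-:5]C(C)=O`, and read it along its chain of three atoms. C9 is a methylene end, bearing two hydrogens, and it is double-bonded to N3. N3 carries a methyl group and the formal plus charge. N5 is singly bonded to N3, carries an acetyl group and the formal minus charge, and has no hydrogen. The molecule as a whole is neutral. Now the partner, `[CH2:1]=[CH:2]C(=O)NC`. What sits at its double bond? C1 is a methylene end with two hydrogens. C2 has one hydrogen and the carbonyl carbon of an amide group, whose nitrogen bears a methyl group and one hydrogen. Where do the ends meet? C9 takes C1, and that is the new bond C9-C1. N5 takes C2, and that is the new bond N5-C2. Two bonds form, and both run between the two molecules. The double bonds give way as well: C9-N3 drops to a single bond, and C1-C2 drops to a single bond. What do you have in the product, `CNC(=O)[C@H:2]1[CH2:1][CH2:9][N:3](C)[N:5]1C(C)=O`? A five-membered ring of two adjacent nitrogens and three carbons, closed by those two new bonds. N3 keeps its methyl group, N5 keeps its acetyl group, and neither nitrogen has a formal charge. C2 is now a stereocentre as drawn, with the amide group on it. Both barriers are electronic energies in the gas phase, counted from the separated molecules, on geometries from B3LYP-D3(BJ)/def2-SVP. This step's numbers are for its exo transition state. Between B3LYP-D3(BJ)/def2-SVP and ωB97M-V/def2-TZVP this step's barrier moves by +6.1 kcal/mol: from 2.7 kcal/mol to 8.8 kcal/mol. In its class, 95 steps computed alike, the same change comes to +5.7 kcal/mol in the median and to between +5.0 kcal/mol and +7.1 kcal/mol in eight of ten: this step lies inside that span. What to allow for on a next step of this class computed alike: 1.4 kcal/mol around the barrier at B3LYP-D3(BJ)/def2-SVP with the class's median added, as in eight of ten or more of these steps. Tried on this step: 8.4 kcal/mol expected, 8.8 kcal/mol found at ωB97M-V/def2-TZVP: off by 0.4 kcal/mol, inside the allowance.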